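`CC(C)O[C:5](=[O:9])[CH:2]=[C:6]=[O:4].C[C:1](CC(F)(F)F)=[O:3]>>CC(C)O[C:5]1=[CH:2][C:6](=[O:4])[O:3][C@@:1](C)(CC(F)(F)F)[O:9]1`

`c1ccc([C:5]([CH:2]=[C:6]=[O:4])=[O:9])cc1.C[C:1](CC(F)(F)F)=[O:3]>>C[C@@:1]1(CC(F)(F)F)[O:9][C:5](c2ccccc2)=[CH:2][C:6](=[O:4])[O:3]1`

One class holds both reactions shown: taken from left to right as drawn, either one is a [4+2] cycloaddition of an alpha-oxoketene with a carbonyl compound to a 1,3-dioxin-4-one.

One change separates the two: the group on C5 is isopropoxy in the isopropoxy member, bound through its oxygen, and phenyl in the phenyl member, bound through a ring carbon. The left-hand side of each member holds two molecules. One is the alpha-oxoketene: C5 is double-bonded to O9 and single-bonded to C2, C2 is double-bonded to C6, and C6 is double-bonded to O4. The other is the same ketone in both members, with C1 double-bonded to O3 and carrying a methyl group and a trifluoroethyl group. The right-hand side of each member is one molecule with a six-membered ring. Going round that ring, the atoms are C1, O9, C5, C2, C6 and O3. The right-hand side has two bonds that the left-hand side lacks: O9-C1 forms and C6-O3 forms. No connection between two atoms is lost outright. Instead, O9-C5 drops to a single bond, C2-C6 drops to a single bond, C1-O3 drops to a single bond, and C5-C2 rises to a double bond. The changed group therefore sits directly on an atom whose bonds change. On the left, C5 is the carbonyl carbon that holds it. On the right, the group is still on C5, now a ring atom joined to O9 and double-bonded to C2.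

One definition serves both members: right-hand side less left-hand side, taken between the separate, relaxed molecules of the two sides; two reaction energies within 1.0 kcal/mol of each other are too close to call; otherwise the more negative one is named as the lower; only the level changes; the reaction energies stay electronic and in the gas phase; the four numbers rest on the structures optimised at B3LYP-D3(BJ)/def2-SVP.

The isopropoxy member's reaction energy at M06-2X/def2-TZVP amounts to -17.4 kcal/mol, the phenyl member's to -30.8 kcal/mol, so that the phenyl member lies 13.4 kcal/mol lower.

At ωB97M-V/def2-TZVP the reaction energy of the isopropoxy member is -16.3 kcal/mol and that of the phenyl member -29.6 kcal/mol: the phenyl member is lower in reaction energy by 13.3 kcal/mol.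

The difference, the phenyl member's reaction energy less the isopropoxy member's, is what a formal exchange would cost or give: the phenyl member's reaction forwards together with the isopropoxy member's backwards.

As the level changes, the isopropoxy member's reaction energy shifts by +1.1 kcal/mol, the phenyl member's by +1.2 kcal/mol; the difference was -13.4 kcal/mol and becomes -13.3 kcal/mol: a change of 0.1 kcal/mol.

In this class, where 824 pairs of 468 reactions are counted, by size, reaction energies shift by 1.9 kcal/mol in the median and differences change by 0.3 kcal/mol; eight in ten differences change by no more than 0.5 kcal/mol; a lower member is named at M06-2X/def2-TZVP in 567 pairs; at ωB97M-V/def2-TZVP that member stays lower in 527, gives way in none, and the call is too close in 40; that count includes this pair.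

For a pair of the class that was not counted, the difference at ωB97M-V/def2-TZVP can be put equal to the one at M06-2X/def2-TZVP, a rule that is off by 0.5 kcal/mol or less eight times out of ten; in 527 of the 567 ranked pairs the lower member stays the same; the 0.3 kcal/mol of a difference compares with 1.9 kcal/mol for a reaction energy on its own: at least double; the 0.5 kcal/mol reflects how the differences scatter, not how accurate either level is.

The rule, applied to this pair, misses by 0.1 kcal/mol, within the 0.5 kcal/mol allowed; and the phenyl member keeps the lower reaction energy from M06-2X/def2-TZVP to ωB97M-V/def2-TZVP.

How often such an estimate holds was counted on some computed cases of the class; for further cases it may hold less often.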